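Silicon and an alkene stand one carbon apart in `C/[CH:2]=[CH:9]/[CH2:3][SiH:7](C)C>>C[C@@H:2]([CH:9]=[CH2:3])[SiH:7](C)C`. The step drawn here, read from left to right, is a 1,3-silyl shift of an allylsilane. In the reactant `C/[CH:2]=[CH:9]/[CH2:3][SiH:7](C)C`, Si7 carries one hydrogen and two methyl groups, and its fourth bond goes to C3, a methylene carbon. C3 is bonded to C9, which bears one hydrogen and is the inner carbon of the double bond C9-C2. C2, the outer alkene carbon, bears one hydrogen and a methyl group. The double bond is drawn trans, with C3 and the methyl group of C2 on opposite sides of it. The three reacting carbons form the chain C3, C9, C2, and the silicon atom stands at the C3 end of that chain. Neither the reactant nor the product holds a ring. Si7-C3 breaks and Si7-C2 forms, so the silicon atom passes from one end of the chain to the other. In the same step, C3-C9 rises to a double bond and C9-C2 drops to a single bond. The hydrogen and the two methyl groups on Si7 keep their places on silicon. What is new in the product `[CH2:3]=[CH:9][C@H:2](C)[SiH:7](C)C` is the bond from silicon to C2 and a terminal alkene: C2 now bears the silicon atom, a methyl group, a hydrogen and a vinyl group made up of C9 and C3, and C3 is a methylene end with two hydrogens. With these four different groups, C2 is a stereocentre, drawn in one configuration. Geometries from B3LYP-D3(BJ)/def2-SVP; on them electronic energies in the gas phase, barriers from the reactant at its lowest located minimum. This step's barrier is 51.4 kcal/mol at B3LYP-D3(BJ)/def2-SVP and 49.3 kcal/mol at ωB97M-V/def2-TZVP: it moves by -2.1 kcal/mol. Its class, 138 steps computed alike, has a median of -1.5 kcal/mol for that change, with eight of ten from -2.7 kcal/mol to 0.0 kcal/mol: this step lies inside that span. A next step of this class computed alike: its barrier at B3LYP-D3(BJ)/def2-SVP plus the class's median, give or take 1.5 kcal/mol, is what to expect at ωB97M-V/def2-TZVP: it held in eight of ten or more of these steps. This step's own sum, 49.9 kcal/mol, misses its barrier at ωB97M-V/def2-TZVP by 0.6 kcal/mol: within the allowance; taken as it is, the barrier at B3LYP-D3(BJ)/def2-SVP misses that at ωB97M-V/def2-TZVP by 2.1 kcal/mol; this step is one of the 138 steps counted.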